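`Fc1c(F)c(F)c([N:1]=[N+:4]=[N-:2])c(F)c1F.C1CC1[C:3]#[CH:5]>>Fc1c(F)c(F)c(-[n:1]2[n:4][n:2][cH:5][c:3]2C2CC2)c(F)c1F`

`N#Cc1ccc([N:1]=[N+:4]=[N-:2])cc1.C1CC1[C:3]#[CH:5]>>N#Cc1ccc(-[n:1]2[n:4][n:2][cH:5][c:3]2C2CC2)cc1`

The two reactions drawn here belong to one class: read from left to right, each is a 1,3-dipolar cycloaddition of an azide to an alkyne.

The single change between the two structures is the aryl group on N1. The pentafluorophenyl member carries a benzene ring with fluorine on all five free ring carbons; the 4-cyanophenyl member carries a benzene ring with a cyano group on the ring carbon opposite N1 and hydrogen on the other four. Each aryl azide ends in an open chain of three nitrogens, N1, N4 and N2, with N1 bound to the ring, a positive formal charge on N4 and a negative formal charge on N2. The partner is the same in both: cyclopropylacetylene, a terminal alkyne whose C3 bears a three-membered carbon ring and whose C5 bears a hydrogen. Two bonds form, the same two in both reactions: N1-C3 and N2-C5. No atom leaves, and no bond is drawn as breaking outright. C3-C5 is a triple bond in the alkyne and a ring bond in the product. The changed group stands directly on N1, an atom that gains a bond, and it stays there in the product. Each product is a triazole, a five-membered ring of three nitrogens and two carbons. In it N1 carries the member's aryl group, the neighbouring C3 carries the cyclopropyl group and C5 carries the hydrogen.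

A gap is called only where it is larger than 1.0 kcal/mol; no structure is optimised anew in the solvent model: the geometries are the gas-phase ones; the numbers compared are electronic energies at B3LYP-D3(BJ)/def2-SVP; either member's barrier starts from the separated molecules. The barriers in the gas phase are 10.4 kcal/mol for the pentafluorophenyl member and 12.5 kcal/mol for the 4-cyanophenyl member: the two lie 2.1 kcal/mol apart, and the pentafluorophenyl member has the lower barrier. In a conductor-like polarizable continuum model of acetonitrile the barrier is 12.5 kcal/mol for the pentafluorophenyl member and 14.4 kcal/mol for the 4-cyanophenyl member; the pentafluorophenyl member's is the lower by 1.9 kcal/mol. Set against the gas phase, the conductor-like model of acetonitrile moves the pentafluorophenyl member's barrier by +2.1 kcal/mol and the 4-cyanophenyl member's by +1.9 kcal/mol; with its sign, as the 4-cyanophenyl member's barrier less the pentafluorophenyl member's, the gap reads +2.1 kcal/mol and then +1.9 kcal/mol: a move of 0.2 kcal/mol. Among 697 counted pairs that 504 reactions of the class form, the sizes of the moves have these medians: 2.0 kcal/mol for a barrier, 0.3 kcal/mol for a gap; for eight of ten gaps the move is 0.9 kcal/mol or less; of the 370 pairs whose gap is called in the gas phase, the order in the conductor-like model of acetonitrile is the same in 303, the reverse in none and too close to call in 67; the class's count takes in this pair too. Where a further pair of the class comes in, the gap in the conductor-like model of acetonitrile is usually found within 0.9 kcal/mol of the gap in the gas phase; a single barrier is another matter: its median move, 2.0 kcal/mol, is at least twice the gap's, 0.3 kcal/mol; what is counted is what the change of medium does to a pair's gap, not the error of the continuum model. This pair's gap moves by 0.2 kcal/mol, within the allowance of 0.9 kcal/mol; the pentafluorophenyl member has the lower barrier in the gas phase and in the conductor-like model of acetonitrile alike: the order holds.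

How often such an estimate holds was counted on some computed cases of the class; for further cases it may hold less often.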